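`C[N:4]=[N+:5]=[N-:7].C[C:2]1=[C:3](C)C(=O)OC1=O>>C[N:4]1[N:5]=[N:7][C@:3]2(C)C(=O)OC(=O)[C@:2]12C`

`C=C[N:4]=[N+:5]=[N-:7].C[C:2]1=[C:3](C)C(=O)OC1=O>>C=C[N:4]1[N:5]=[N:7][C@:3]2(C)C(=O)OC(=O)[C@:2]12C`

One class holds both reactions shown: taken from left to right as drawn, either one is a 1,3-dipolar cycloaddition of an azide to an alkene.

Both reactions share one alkene partner, a five-membered cyclic anhydride in which C2 and C3 are joined by a double bond and each bear a methyl group. On the left-hand side this anhydride stands beside an azide, a chain of the three nitrogens N4, N5 and N7 with a formal positive charge on N5 and a formal negative charge on N7: methyl azide in the methyl member, vinyl azide in the vinyl member. On the right-hand side of each reaction stands one molecule with no formal charges. Two bonds form, N4-C2 and N7-C3, and they close a new five-membered ring of N4, N5, N7, C3 and C2, which shares C2-C3 with the anhydride ring. C2-C3 drops to a single bond, and N4-N5 drops to a single bond. No link between two atoms is gone from the right-hand side. The one group changed is the substituent on N4: a methyl group in the methyl member, a vinyl group in the vinyl member. On the left-hand side it sits on the azide end N4; on the right-hand side it sits on the ring nitrogen N4, which carries the new bond N4-C2.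

Two reaction energies within 1.0 kcal/mol of each other are too close to call; otherwise the more negative one is named as the lower; a reaction energy is, for both members, the difference between the separate, relaxed molecules of the two sides, left-hand side subtracted from right-hand side; reactants and products keep the structures optimised at B3LYP-D3(BJ)/def2-SVP, where their harmonic frequencies are computed as well; the four reaction energies are computed at B3LYP-D3(BJ)/def2-SVP for the gas phase; the conditions behind a free energy are an ideal gas at 1 atm for each molecule, and 298.15 K; two molecules end as one in both reactions: translation and rotation are given up for vibration, a loss of entropy that the free energy counts and the electronic energy does not.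

The methyl member has a reaction energy of -20.1 kcal/mol in electronic energy, the vinyl member one of -19.1 kcal/mol; neither is named as the lower, since 1.0 kcal/mol is too close to call.

The methyl member's reaction energy in free energy amounts to -2.4 kcal/mol, the vinyl member's to -1.2 kcal/mol; the difference comes to 1.2 kcal/mol, and the lower value belongs to the methyl member.

Run the vinyl member's reaction forwards and the methyl member's backwards, on paper: the energy of that exchange is the vinyl member's reaction energy less the methyl member's.

As the kind of energy changes, the methyl member's reaction energy shifts by +17.7 kcal/mol, the vinyl member's by +17.9 kcal/mol; the difference reads +1.0 kcal/mol in electronic energy and +1.2 kcal/mol in free energy and so changes by 0.2 kcal/mol.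

For this class the count runs over 490 pairs, which draw on 505 reactions: the median sizes are 17.6 kcal/mol for the shift of a reaction energy and 0.4 kcal/mol for the change of a difference; in eight pairs out of ten the change stays at 0.7 kcal/mol or less; a lower member is named in electronic energy in 350 pairs; in free energy that member stays lower in 320, gives way in 1, and the call is too close in 29; this pair is one of the pairs counted for the class.

If a further pair from the class is to be judged, no correction is applied: the difference in electronic energy is taken over in free energy, and eight times out of ten that misses by 0.7 kcal/mol or less; the lower member stays the lower in 320 of 350 pairs that can be ranked; single reaction energies are shifted at least twice as much, 17.6 kcal/mol against 0.4 kcal/mol in the median; agreement between the two settings is counted; the accuracy of the harmonic treatment is a separate matter.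

For this pair the rule is off by 0.2 kcal/mol, a miss within the 0.7 kcal/mol that covers eight pairs in ten; and a ranking is possible in free energy (the methyl member lower) but not in electronic energy.

How often such an estimate holds was counted on some computed cases of the class; for further cases it may hold less often.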